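`FC(F)(F)c1ccc(/[CH:4]=[CH:3]/[CH2:8][B:1]2OCCO2)cc1`

The question is how high the barrier is for moving boron from C8 to C4 across twelve compounds that differ only in the group on C4, and what goes along with that barrier.

B1 sits on the methylene end C8, and C8 is bonded to C3, which carries a double bond to C4. The varied group sits on C4, at the other end of this three-carbon chain, as in `FC(F)(F)c1ccc(/[CH:4]=[CH:3]/[CH2:8][B:1]2OCCO2)cc1`, where it is 4-(trifluoromethyl)phenyl. Every reactant also carries a five-membered ring of one boron, two oxygen and two carbon atoms. One member's reaction is drawn as `FC(F)(F)c1ccc(/[CH:4]=[CH:3]/[CH2:8][B:1]2OCCO2)cc1>>FC(F)(F)c1ccc([C@H:4]([CH:3]=[CH2:8])[B:1]2OCCO2)cc1`. In every member B1-C4 forms and B1-C8 breaks, while C8-C3 rises to a double bond and C3-C4 drops to a single bond.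

The members fall into three groups as drawn. Nine have a substituted phenyl ring bonded directly to C4. Its substituent stands opposite that bond in the 4-nitrophenyl, 4-(trifluoromethyl)phenyl, 4-bromophenyl, 4-chlorophenyl and 4-fluorophenyl members. It stands at the meta position in the 3-cyanophenyl and 3-fluorophenyl members, and beside that bond in the 2-chlorophenyl and 2-fluorophenyl members. In the methyl and benzyl members a saturated carbon is bonded to C4. In the trimethylsiloxy member an oxygen atom stands on C4, and that oxygen carries the silicon.

The forecaster reasoned that the allyl fragment would take up partial negative charge at the transition state. It reasoned that a group on C4 able to accept this charge would lower the barrier, and that a group pushing electron density onto C4 would raise it. The forecaster expected that the 4-nitrophenyl member would have the lowest barrier, with the 3-cyanophenyl and 4-(trifluoromethyl)phenyl members next. The forecaster thought that the 3-fluorophenyl member would come next, then the 4-bromophenyl and 4-chlorophenyl members. It judged that the 2-chlorophenyl and 2-fluorophenyl members would stand behind those, with the 4-fluorophenyl member after them. The forecaster argued that the benzyl and methyl members would come next, and that the methyl group would be the stronger donor. It expected that the trimethylsiloxy member would have the highest barrier of all, because its oxygen should donate strongly and should repel the charge at C4.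

Now the energies. The level is ωB97M-V/def2-TZVP//B3LYP-D3(BJ)/def2-SVP in the gas phase and the energies are given in electronic energy, unless something else is named; a barrier is counted from the reactant at its lowest located minimum. The blind forecast that the barriers would rise in the order the 4-nitrophenyl member, the 3-cyanophenyl member, the 4-(trifluoromethyl)phenyl member, the 3-fluorophenyl member, the 4-bromophenyl member, the 4-chlorophenyl member, the 2-chlorophenyl member, the 2-fluorophenyl member, the 4-fluorophenyl member, the benzyl member, the methyl member and the trimethylsiloxy member does not hold: in rising order of the barrier in electronic energy above the reactant at its lowest located minimum at ωB97M-V/def2-TZVP//B3LYP-D3(BJ)/def2-SVP in the gas phase: the benzyl member, 38.9 kcal/mol; the 2-chlorophenyl member, 40.3 kcal/mol, and the 2-fluorophenyl member, 40.4 kcal/mol, and the 3-cyanophenyl member, 40.4 kcal/mol, and the 3-fluorophenyl member, 40.4 kcal/mol, and the 4-(trifluoromethyl)phenyl member, 40.4 kcal/mol, and the 4-nitrophenyl member, 40.4 kcal/mol, and the 4-bromophenyl member, 40.5 kcal/mol, and the 4-chlorophenyl member, 40.5 kcal/mol, and the 4-fluorophenyl member, 40.5 kcal/mol, and the methyl member, 41.3 kcal/mol, about the same; the trimethylsiloxy member, 44.4 kcal/mol. The twelve barriers cover a range of 5.5 kcal/mol between the lowest and the highest value of the barrier in electronic energy above the reactant at its lowest located minimum at ωB97M-V/def2-TZVP//B3LYP-D3(BJ)/def2-SVP in the gas phase in the series.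

Bond orders are Wiberg bond orders in the IAO basis, at B3LYP-D3(BJ)/def2-SVP. How far have the two bonds at boron come at the saddle point? The transition state is central in all twelve members. The two forming and breaking bonds have made 54% of their change in bond order on average at the transition state of the benzyl member. B1-C4 at the transition state of the benzyl member, 1.80 Å, is shorter than B1-C8, 1.91 Å, and B1-C4 and B1-C8 are about equally far along at the transition state of the benzyl member. The two forming and breaking bonds have made 53% of their change in bond order on average at the transition state of the methyl member. B1-C4 at the transition state of the trimethylsiloxy member, 1.80 Å, is shorter than B1-C8, 1.89 Å. How evenly do the bonds change? The optimised structures have a synchronicity of 0.93 at the transition state of the 4-nitrophenyl member and a synchronicity of 0.98 at the transition state of the 4-fluorophenyl member.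

Now the reaction energies. Take a reaction energy of 0.8 kcal/mol in electronic energy between the separate, relaxed molecules of the two sides at ωB97M-V/def2-TZVP//B3LYP-D3(BJ)/def2-SVP in the gas phase for the benzyl member. Next comes a reaction energy of 2.2 kcal/mol in electronic energy between the separate, relaxed molecules of the two sides at ωB97M-V/def2-TZVP//B3LYP-D3(BJ)/def2-SVP in the gas phase for the 2-chlorophenyl member. Then there is a reaction energy of 4.5 kcal/mol in electronic energy between the separate, relaxed molecules of the two sides at ωB97M-V/def2-TZVP//B3LYP-D3(BJ)/def2-SVP in the gas phase for the 4-nitrophenyl member. Beside these stands a reaction energy of 7.6 kcal/mol in electronic energy between the separate, relaxed molecules of the two sides at ωB97M-V/def2-TZVP//B3LYP-D3(BJ)/def2-SVP in the gas phase for the trimethylsiloxy member. Does the reaction energy go along with the barrier here?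

Among the twelve members, in every pair that differs in both, the lower barrier in electronic energy above the reactant at its lowest located minimum at ωB97M-V/def2-TZVP//B3LYP-D3(BJ)/def2-SVP in the gas phase goes with the lower reaction energy between the separate, relaxed molecules of the two sides.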